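`COC(=O)[C:1]1=[C:10](c2cc(F)cc(F)c2)[N:9](C)[C:8](=[O:5])[C:7]1=[O:3]`

C1 carries a methyl ester, C10 a difluorophenyl group and N9 a methyl group, and these three sit right on the atoms that react: `COC(=O)[C:1]1=[C:10](c2cc(F)cc(F)c2)[N:9](C)[C:8](=[O:5])[C:7]1=[O:3]>>COC(=O)[C:1](/[C:10](c1cc(F)cc(F)c1)=[N:9]/C)=[C:7]=[O:3].[C-:8]#[O+:5]`. As drawn, from left to right, this step is a loss of carbon monoxide from a pyrrole-2,3-dione to an imidoylketene.

The reactant is a five-membered ring of C1, C10, N9, C8 and C7. C1 and C10 share the ring's carbon-carbon double bond. The two fluorines of the aryl group stand meta to C10. N9 is an amide nitrogen, bonded to the methyl group, to C10 and to C8. C8 carries O5 as a carbonyl oxygen, and next to it C7 carries O3 as a ketone oxygen, which places two carbonyl carbons side by side in the ring. The ester group on C1 has a carbonyl of its own, and that carbonyl takes no part in this step. None of the five ring atoms bears a hydrogen.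

Two ring bonds break, N9-C8 and C8-C7. These are the two bonds that hold C8 in the ring. C8 leaves with O5 as carbon monoxide, in which C8-O5 is a triple bond. The ring is open, and what remains is a chain. In that chain N9-C10 rises to a double bond, giving an imine whose nitrogen bears the methyl group and whose carbon bears the aryl group. C7-C1 rises to a double bond, and C1-C10 drops to a single bond. C1 now carries the ester group and the imine carbon, and it is double-bonded to C7, which holds O3 as the ketene end.

Barriers from the reactant at its lowest located minimum, in electronic energy, in the gas phase, on geometries optimised at B3LYP-D3(BJ)/def2-SVP. 44.7 kcal/mol at B3LYP-D3(BJ)/def2-SVP, 39.6 kcal/mol at B3LYP-D3(BJ)/def2-TZVP: this step's barrier moves by -5.1 kcal/mol between the two. Eight of ten of the 125 steps of its class computed alike show a move between -5.6 kcal/mol and -4.6 kcal/mol, with a median of -5.1 kcal/mol: this step lies inside that span. Add the class's median to a barrier at B3LYP-D3(BJ)/def2-SVP: in eight of ten or more of these steps the sum lay within 0.5 kcal/mol of the barrier at B3LYP-D3(BJ)/def2-TZVP; on a next step of the class allow for as much. For this step the sum is 39.6 kcal/mol and the barrier at B3LYP-D3(BJ)/def2-TZVP 39.6 kcal/mol: 0.0 kcal/mol apart, within the allowance; with nothing added the two barriers lie 5.1 kcal/mol apart; this step is one of the 125 steps counted.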